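As drawn, `C[CH:2](C)[Br:9]` carries on C2 two methyl groups, one hydrogen and the bromine Br9. The partner `[SH-:1]` is an anion whose sulfur S1 bears the formal negative charge and one hydrogen. In the products, `C[CH:2](C)[SH:1]` and `[Br-:9]`, the sulfur sits where the bromine sat. The S1-C2 bond forms and the C2-Br9 bond breaks, both in the same step, and the formal charge ends on Br9.

How high should the climb be? The forecaster reasoned that the two methyl groups would hamper the approach of the anion to the side of the carbon opposite the bromine. It reasoned that the same groups would also steady a partial positive charge on that carbon. The forecaster thought that a soft nucleophile and a soft leaving group should spread the charge at the saddle point. It expected the continuum to hold the free anion well, so that the barrier would be a positive one.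

What should the step release? The forecaster judged the new bond to sulfur to be the stronger of the two bonds exchanged, and it judged bromide to be the more stable anion. The solvation terms were expected to cancel, and the step should then run toward the products.

Before any energy, the convention: barriers are counted from the separated molecules; the geometries were optimised in that medium too; unless something else is named they are given in electronic energy, in a conductor-like polarizable continuum model of acetonitrile, at ωB97M-V/def2-TZVP//B3LYP-D3(BJ)/ma-def2-SVP (with p functions on hydrogen).

For the saddle point the calculation gives a barrier in electronic energy above the separated molecules at ωB97M-V/def2-TZVP//B3LYP-D3(BJ)/ma-def2-SVP (with p functions on hydrogen) in a conductor-like polarizable continuum model of acetonitrile that comes to 15.2 kcal/mol. The blind forecast of 14.0 kcal/mol for the barrier in electronic energy above the separated molecules at ωB97M-V/def2-TZVP//B3LYP-D3(BJ)/ma-def2-SVP (with p functions on hydrogen) in a conductor-like polarizable continuum model of acetonitrile was 1.2 kcal/mol too low, which counts as a hit.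

On the energy between the two sides, the blind forecast of -10.0 kcal/mol for the reaction energy in electronic energy between the separate, relaxed molecules of the two sides at ωB97M-V/def2-TZVP//B3LYP-D3(BJ)/ma-def2-SVP (with p functions on hydrogen) in a conductor-like polarizable continuum model of acetonitrile was 18.9 kcal/mol too high.

Which kind of energy comes next? Zero-point energy is the vibrational energy that a molecule keeps even in its lowest state. For this correction, going from electronic energy to electronic energy with zero-point energy at B3LYP-D3(BJ)/ma-def2-SVP (with p functions on hydrogen) in a conductor-like polarizable continuum model of acetonitrile moves the barrier, counted from the separated molecules, by 0.4 kcal/mol, which counts as about the same. One kind further, going from electronic energy to enthalpy at B3LYP-D3(BJ)/ma-def2-SVP (with p functions on hydrogen) in a conductor-like polarizable continuum model of acetonitrile moves the barrier, counted from the separated molecules, by 0.3 kcal/mol, which counts as about the same.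

What does the free energy do? With harmonic frequences throughout, going from electronic energy to free energy (harmonic, 1 atm) at B3LYP-D3(BJ)/ma-def2-SVP (with p functions on hydrogen) in a conductor-like polarizable continuum model of acetonitrile raises the barrier, counted from the separated molecules, by 7.0 kcal/mol. With the low modes treated separately, the computed result is a barrier in free energy (low modes after Grimme, 1 atm) above the separated molecules at ωB97M-V/def2-TZVP//B3LYP-D3(BJ)/ma-def2-SVP (with p functions on hydrogen) in a conductor-like polarizable continuum model of acetonitrile that comes to 22.5 kcal/mol. With the other standard state one finds a barrier in free energy (low modes after Grimme, 1 M) above the separated molecules at ωB97M-V/def2-TZVP//B3LYP-D3(BJ)/ma-def2-SVP (with p functions on hydrogen) in a conductor-like polarizable continuum model of acetonitrile that comes to 20.6 kcal/mol.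

What do other levels make of the same geometries? Side by side, the barrier in electronic energy above the separated molecules in a conductor-like polarizable continuum model of acetonitrile, always with the saddle point and the minima on both sides as optimised at B3LYP-D3(BJ)/ma-def2-SVP (with p functions on hydrogen), comes to 11.4 kcal/mol at B3LYP-D3(BJ)/ma-def2-SVP (with p functions on hydrogen), 15.1 kcal/mol at M06-2X/def2-TZVP, 16.6 kcal/mol at ωB97X-D/def2-TZVP and 15.2 kcal/mol at ωB97M-V/def2-TZVP.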